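Start with what the drawing lets you read off, the groups on and next to the reacting atoms: `N[NH:7][CH:6]=[CH2:1]>>N[N@H+:7]1[CH2:1][CH-:6]1`. A carbon-nitrogen bond forms and a carbon-carbon double bond becomes a single bond: this step and the other members of its class, steps that start from one molecule, taken from a public data set and computed anew, share this pattern of bonds. Membership goes by the changing bonds and by which of them share an atom, not by what else the molecule bears; the largest member has 10 non-hydrogen atoms.

What is the reactant? It is a hydrazine with a vinyl group on one nitrogen, an open chain of four heavy atoms. Which atoms react? N7, C6 and C1. N7 carries one hydrogen and an amino group, and it stands directly on C6. C6 carries one hydrogen and is doubly bonded to C1, which is a methylene end with two hydrogens. The amino group sits next to the reacting atoms, on N7, and C1 has no substituent at all.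

How many bonds form in the drawing? One. The new bond N7-C1 forms, joining the nitrogen to the end carbon of the double bond, and C6-C1 drops to a single bond. N7 and C6 are neighbours already, so a ring closes.

What is new in the product? A three-membered ring of one nitrogen and two carbons. N7 now bears a formal positive charge and C6 a formal negative charge, with one hydrogen on it, and C1 is a ring methylene. These two charges sit on neighbouring ring atoms, and the molecule as a whole is neutral.

Barriers from the minimum at the reactant end of the path, in electronic energy, in the gas phase, on geometries optimised at B3LYP-D3(BJ)/def2-SVP. This step's barrier reads 77.4 kcal/mol at M06-2X/def2-TZVP and 76.8 kcal/mol at ωB97M-V/def2-TZVP, a move by -0.6 kcal/mol. Its class, 96 steps computed alike, has a median of -1.2 kcal/mol for that change, with eight of ten from -2.0 kcal/mol to 0.0 kcal/mol: this step lies inside that span. An estimate for a next step of the class computed alike: its barrier at M06-2X/def2-TZVP and the class's median on top, 1.2 kcal/mol either way, for the barrier at ωB97M-V/def2-TZVP; eight of ten or more of the counted steps bear that out. 0.6 kcal/mol is this step's miss with nothing added, 0.6 kcal/mol its miss with the median added (77.4 kcal/mol gives 76.2 kcal/mol, against 76.8 kcal/mol at ωB97M-V/def2-TZVP); the second is within the allowance. This step belongs to the 96 steps counted.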